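What can be read from the drawings before any energy is asked for? The diene `C[C:8](=[CH2:6])/[CH:4]=[CH:9]/C` carries a methyl group on C8 and another on C9, while C6 is a bare methylene end and C4 bears only hydrogen. The partner `COC(=O)[CH:5]=[CH2:1]` has the methyl ester group on C5 and a methylene end at C1. The product is `COC(=O)[C@@H:5]1[CH2:6][C:8](C)=[CH:4][C@H:9](C)[CH2:1]1`. C6-C5 forms and C9-C1 forms. C6-C8, C4-C9 and C5-C1 each drop to a single bond, and C8-C4 rises to a double bond. At the transition state the reacting atoms make a ring of six; the approach is endo, and the ester carbonyl group is s-cis to the C5-C1 double bond.

How high should the climb be? The forecaster reasoned that two electron-releasing methyl groups on the diene and an electron-withdrawing ester group on the other partner would give well matched frontier orbitals. It reasoned that the barrier should therefore lie clearly below that of an unactivated pair. For the reaction energy the forecaster argued that two pi bonds would be traded for two sigma bonds in an unstrained ring, and it expected a strongly exothermic step.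

Before a number can mean anything its convention has to be known: the level is ωB97M-V/def2-TZVP//B3LYP-D3(BJ)/def2-SVP in the gas phase and the energies are given in electronic energy, unless something else is named; a barrier is counted from the separated molecules. On that footing the saddle point stands as a 17.2 kcal/mol barrier in electronic energy above the separated molecules at ωB97M-V/def2-TZVP//B3LYP-D3(BJ)/def2-SVP in the gas phase. On the height of the climb, the blind forecast of 18.0 kcal/mol for the barrier in electronic energy above the separated molecules at ωB97M-V/def2-TZVP//B3LYP-D3(BJ)/def2-SVP in the gas phase lies 0.8 kcal/mol over the calculated value and counts as a hit. The whole step closes with a reaction energy of -45.9 kcal/mol in electronic energy between the separate, relaxed molecules of the two sides at ωB97M-V/def2-TZVP//B3LYP-D3(BJ)/def2-SVP in the gas phase. The blind forecast of -40.0 kcal/mol for the reaction energy in electronic energy between the separate, relaxed molecules of the two sides at ωB97M-V/def2-TZVP//B3LYP-D3(BJ)/def2-SVP in the gas phase lies 5.9 kcal/mol over the calculated value.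

From where else can the same saddle point be counted? The two partners form a complex on their way, and from it the calculation finds a 19.8 kcal/mol barrier in electronic energy above the complex of the two partners at ωB97M-V/def2-TZVP//B3LYP-D3(BJ)/def2-SVP in the gas phase. How far apart do the two zeros lie at the level of the geometry itself? There, counted from the complex of the two partners the barrier in electronic energy at B3LYP-D3(BJ)/def2-SVP in the gas phase is 4.2 kcal/mol higher than counted from the separated molecules. One caution: in a basis of this size each partner borrows the other's basis functions once the two are close, which lowers the complex and the transition state by a few kcal/mol against the separated molecules (basis-set superposition).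

What does the choice of level do when the geometries are left untouched? Side by side, with the saddle point and the minima on both sides kept as optimised at B3LYP-D3(BJ)/def2-SVP, the barrier in electronic energy above the separated molecules in the gas phase comes to 10.1 kcal/mol at B3LYP-D3(BJ)/def2-SVP, 16.4 kcal/mol at M06-2X/def2-TZVP, 8.3 kcal/mol at PBE0-D3(BJ)/def2-SVP, 14.3 kcal/mol at ωB97X-D/def2-SVP and 17.2 kcal/mol at ωB97M-V/def2-TZVP. Each can be set against the geometry's own level. One step away, going from B3LYP-D3(BJ)/def2-SVP to PBE0-D3(BJ)/def2-SVP//B3LYP-D3(BJ)/def2-SVP, in electronic energy in the gas phase, lowers the barrier, counted from the separated molecules, by 1.8 kcal/mol. In the same basis, going from B3LYP-D3(BJ)/def2-SVP to ωB97X-D/def2-SVP//B3LYP-D3(BJ)/def2-SVP, in electronic energy in the gas phase, raises the barrier, counted from the separated molecules, by 4.3 kcal/mol. Finally, going from B3LYP-D3(BJ)/def2-SVP to M06-2X/def2-TZVP//B3LYP-D3(BJ)/def2-SVP, in electronic energy in the gas phase, raises the barrier, counted from the separated molecules, by 6.4 kcal/mol.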